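Start with the groups that sit on the reacting atoms of this step: `CC(=O)c1ccc([C@H:7]2[CH2:5][C:8](=O)[N:6]2C)cc1>>CC(=O)c1ccc([CH:7]=[CH2:5])cc1.C[N:6]=[C:8]=O`. As drawn, from left to right, this step is a [2+2] cycloreversion of a beta-lactam to an alkene and an isocyanate. What does C7 carry? One hydrogen and a benzene ring, and that ring bears an acetyl group para to C7. C7 is also drawn as a stereocentre. Next to it stands C5, a methylene carbon with two hydrogens. And the neighbour of C5 in the ring? That is C8, a carbonyl carbon, doubly bonded to its oxygen and singly bonded to N6. N6 carries a methyl group and is bonded to C7 as well. Count the lactam ring yourself: it has four atoms. Now turn to the right-hand side, where you find two molecules. One is `CC(=O)c1ccc([CH:7]=[CH2:5])cc1`, an alkene with the benzene ring on C7 and a methylene end at C5; C7 is no stereocentre here. The other is `C[N:6]=[C:8]=O`, methyl isocyanate, a chain in which N6 bears the methyl group and C8 stands between N6 and the oxygen. Which bonds are gone? C5-C8 breaks, and C7-N6 breaks. Which are new? The product side has no bond between atoms that are unbonded on the left. What you do find there is a change of order: C5-C7 rises to a double bond, and N6-C8 rises to a double bond. Each product takes two atoms of the ring, C5 and C7 in the alkene, N6 and C8 in the isocyanate. By reaction energy is meant the difference between the separate, relaxed molecules of the two sides; electronic energies in the gas phase are used throughout; only the level of the energy changes: the geometries are those of B3LYP-D3(BJ)/def2-SVP. From M06-2X/def2-TZVP to ωB97M-V/def2-TZVP this step's reaction energy goes from 15.5 kcal/mol to 18.7 kcal/mol; that is a shift of +3.2 kcal/mol. Over 46 counted steps of this class, shifts run from +1.6 kcal/mol to +3.2 kcal/mol in eight cases of ten, with a median of +2.5 kcal/mol; among those counted, this step lies at the upper end of that span. As to a further step of the class, add 2.5 kcal/mol to its reaction energy at M06-2X/def2-TZVP to estimate the one at ωB97M-V/def2-TZVP, usually to within 0.9 kcal/mol (how far the span above reaches from its median); what the margin covers is the shift's spread among the counted steps, not the error of either level. Worked on this step, 15.5 kcal/mol plus 2.5 kcal/mol makes 18.0 kcal/mol, where ωB97M-V/def2-TZVP gives 18.7 kcal/mol; the difference, 0.7 kcal/mol, is inside the margin.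

How often such an estimate holds was counted on some computed cases of the class; for further cases it may hold less often.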